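What can be read off before any energy is asked for? The step as drawn is `C/[N:2]=[CH:6]/[O:5][C:4](=O)C(F)(F)F>>C[N:2]([CH:6]=[O:5])[C:4](=O)C(F)(F)F`. N2 carries a methyl group and stands double-bonded to C6. C6 carries one hydrogen and O5, and O5 is joined to C4, a carbonyl carbon that bears the trifluoromethyl group. N2-C4 forms and O5-C4 breaks. C6-O5 gains double-bond character and C6-N2 drops to a single bond. The step drawn here, read from left to right, is a Mumm rearrangement.

How hard should that be? From the structures one would expect the trifluoromethyl group to make C4 an easy target for the lone pair of N2. The forecaster reasoned that N2 would still have to reach C4 at an awkward angle. It expected a twist that should cost conjugation. The forecaster concluded that the step should be demanding. And how far down should it lead? The forecaster thought that a carbonyl in place of the carbon-nitrogen double bond should pay, and that two acyl groups on N2 should add stabilisation. It expected them to compete for one lone pair, and it expected the product to lie clearly below the reactant all the same.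

Any such claim needs a yardstick: barriers are counted from the reactant at its lowest located minimum; unless something else is named they are given in electronic energy, in the gas phase, at ωB97M-V/def2-TZVP//B3LYP-D3(BJ)/def2-SVP. How high, then, is the saddle point? The calculation gives a 17.3 kcal/mol barrier in electronic energy above the reactant at its lowest located minimum at ωB97M-V/def2-TZVP//B3LYP-D3(BJ)/def2-SVP in the gas phase. On the height, the blind forecast of 28.0 kcal/mol for the barrier in electronic energy above the reactant at its lowest located minimum at ωB97M-V/def2-TZVP//B3LYP-D3(BJ)/def2-SVP in the gas phase lies 10.7 kcal/mol over the calculated value.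

Does that number survive once the nuclei are allowed to vibrate? Zero-point energy is the vibrational energy that a molecule keeps even at absolute zero. With it the step has a 16.8 kcal/mol barrier in electronic energy with zero-point energy above the reactant at its lowest located minimum at ωB97M-V/def2-TZVP//B3LYP-D3(BJ)/def2-SVP in the gas phase. Thermal terms are the next thing to check, and they bring a 16.3 kcal/mol barrier in enthalpy above the reactant at its lowest located minimum at ωB97M-V/def2-TZVP//B3LYP-D3(BJ)/def2-SVP in the gas phase. What does free energy say? The harmonic treatment yields an 18.1 kcal/mol barrier in free energy (harmonic, 1 atm) above the reactant at its lowest located minimum at ωB97M-V/def2-TZVP//B3LYP-D3(BJ)/def2-SVP in the gas phase. Handling the low modes differently yields a 17.6 kcal/mol barrier in free energy (low modes after Grimme, 1 atm) above the reactant at its lowest located minimum at ωB97M-V/def2-TZVP//B3LYP-D3(BJ)/def2-SVP in the gas phase. A sceptic also asks about the standard state. The harmonic treatment there has an 18.1 kcal/mol barrier in free energy (harmonic, 1 M) above the reactant at its lowest located minimum at ωB97M-V/def2-TZVP//B3LYP-D3(BJ)/def2-SVP in the gas phase, and the other treatment has a 17.6 kcal/mol barrier in free energy (low modes after Grimme, 1 M) above the reactant at its lowest located minimum at ωB97M-V/def2-TZVP//B3LYP-D3(BJ)/def2-SVP in the gas phase.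

Does the answer hang on the functional and the basis set? Keeping the structures of the saddle point and of the minima on both sides as B3LYP-D3(BJ)/def2-SVP gave them, the barrier in electronic energy above the reactant at its lowest located minimum in the gas phase is 15.9 kcal/mol at B3LYP-D3(BJ)/def2-SVP, 15.1 kcal/mol at PBE0-D3(BJ)/def2-TZVP, 17.0 kcal/mol at ωB97X-D/6-311+G(d,p), 17.5 kcal/mol at ωB97X-D/def2-TZVP and 17.3 kcal/mol at ωB97M-V/def2-TZVP. Taking the shifts one at a time, set against B3LYP-D3(BJ)/def2-SVP, PBE0-D3(BJ)/def2-TZVP//B3LYP-D3(BJ)/def2-SVP moves the barrier, counted from the reactant at its lowest located minimum, by 0.8 kcal/mol, which counts as about the same, both in electronic energy in the gas phase. Next, set against B3LYP-D3(BJ)/def2-SVP, ωB97X-D/6-311+G(d,p)//B3LYP-D3(BJ)/def2-SVP raises the barrier, counted from the reactant at its lowest located minimum, by 1.1 kcal/mol, both in electronic energy in the gas phase. Then, set against B3LYP-D3(BJ)/def2-SVP, ωB97X-D/def2-TZVP//B3LYP-D3(BJ)/def2-SVP raises the barrier, counted from the reactant at its lowest located minimum, by 1.6 kcal/mol, both in electronic energy in the gas phase.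

Where does the step lead? The path ends with a reaction energy of -17.2 kcal/mol in electronic energy between the minima at the two ends of the path at ωB97M-V/def2-TZVP//B3LYP-D3(BJ)/def2-SVP in the gas phase. It also has a reaction energy of -20.0 kcal/mol in electronic energy between the minima at the two ends of the path at B3LYP-D3(BJ)/def2-SVP in the gas phase. The separate molecules show a reaction energy of -19.6 kcal/mol in electronic energy between the separate, relaxed molecules of the two sides at ωB97M-V/def2-TZVP//B3LYP-D3(BJ)/def2-SVP in the gas phase. The blind forecast of -13.0 kcal/mol for the reaction energy in electronic energy between the separate, relaxed molecules of the two sides at ωB97M-V/def2-TZVP//B3LYP-D3(BJ)/def2-SVP in the gas phase lies 6.6 kcal/mol over the calculated value.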